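`c1ccc([CH:5]=[N+:3]=[N-:9])cc1.C1CC1[C:4]#[CH:2]`

Look at one position with me: C4, the alkyne carbon that carries the group we change. Four groups are tried there: cyclopropyl, ethyl, methyl and methoxymethyl. In that order the alkynes are `C#CC1CC1`, `C#CCC`, `C#CC` and `C#CCOC`. The other reactant is `[N-]=[N+]=Cc1ccccc1` in all four. Take the cyclopropyl case as drawn: `c1ccc([CH:5]=[N+:3]=[N-:9])cc1.C1CC1[C:4]#[CH:2]>>c1ccc([C@H:5]2[N:3]=[N:9][CH:2]=[C:4]2C2CC2)cc1`.

What do all four share? Two bonds form, C5-C4 and N9-C2, and the reacting atoms make a ring of five atoms at the transition state. C5-N3 drops to a single bond, and the triple bond C4-C2 ends as the double bond of the new ring. C5 keeps its phenyl group and its hydrogen, and C2 keeps its hydrogen.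

Where does the variation sit? Directly on C4, at one end of the new bond C5-C4. How do the groups sort as drawn? In all four, a carbon joins the group to C4. Cyclopropyl, ethyl and methyl hold only carbon and hydrogen: cyclopropyl brings a ring of three carbons, ethyl a chain of two, methyl a single carbon. Methoxymethyl carries an oxygen, one carbon away from C4.

Two questions are open now. How high is each barrier, and what else changes from member to member along with it?

Energies are given in electronic energy at ωB97M-V/def2-TZVP//B3LYP-D3(BJ)/def2-SVP in the gas phase and a barrier is counted from the separated molecules, unless something else is named.

How do cyclopropyl and ethyl compare? In the calculation, the barrier in electronic energy above the separated molecules at ωB97M-V/def2-TZVP//B3LYP-D3(BJ)/def2-SVP in the gas phase for the cyclopropyl member, 16.7 kcal/mol, and that for the ethyl member, 17.1 kcal/mol, are about the same. And the group with the oxygen? Set beside methyl, the barrier in electronic energy above the separated molecules at ωB97M-V/def2-TZVP//B3LYP-D3(BJ)/def2-SVP in the gas phase for the methoxymethyl member, 13.1 kcal/mol, is lower than that for the methyl member, 18.0 kcal/mol. Across all four, the calculation spans a range of 4.9 kcal/mol between the lowest and the highest value of the barrier in electronic energy above the separated molecules at ωB97M-V/def2-TZVP//B3LYP-D3(BJ)/def2-SVP in the gas phase in the series.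

Does the reaction energy shift along with the barrier? In rising order of the reaction energy in electronic energy between the separate, relaxed molecules of the two sides at ωB97M-V/def2-TZVP//B3LYP-D3(BJ)/def2-SVP in the gas phase: the methoxymethyl member, -54.6 kcal/mol; the ethyl member, -53.0 kcal/mol, and the cyclopropyl member, -52.9 kcal/mol, and the methyl member, -52.3 kcal/mol, about the same.

Next, you look at the transition state itself. Bond orders are Wiberg bond orders in the IAO basis, at B3LYP-D3(BJ)/def2-SVP.

How far have the two new bonds come? The transition state is early in all four members. For two of the groups, on average the two forming bonds stand at 27% of their change in bond order at the transition state of the methoxymethyl member, while on average the two forming bonds stand at 28% of their change in bond order at the transition state of the methyl member.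

The distances give you a direct look. The optimised structures have lengths of 2.27 Å for C5-C4 and 2.23 Å for N9-C2 at the transition state of the cyclopropyl member and lengths of 2.27 Å for C5-C4 and 2.24 Å for N9-C2 at the transition state of the ethyl member. Beside these stand lengths of 2.28 Å for C5-C4 and 2.23 Å for N9-C2 at the transition state of the methyl member and lengths of 2.25 Å for C5-C4 and 2.27 Å for N9-C2 at the transition state of the methoxymethyl member.

How evenly do the two new bonds grow? C5-C4 and N9-C2 are about equally far along at the transition state of the methyl member, and C5-C4 and N9-C2 are about equally far along at the transition state of the ethyl member. Those two members come with a synchronicity of 0.95 at the transition state of the ethyl member and a synchronicity of 0.96 at the transition state of the methyl member. The other two come with a synchronicity of 0.95 at the transition state of the cyclopropyl member and a synchronicity of 0.93 at the transition state of the methoxymethyl member.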